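The question asks how high the barrier of `Cl[C:9]#[CH:2].Cl[B:5](Cl)[Cl:1]>>Cl/[C:9](=[CH:2]/[Cl:1])[B:5](Cl)Cl` stands and what its transition state looks like.

The forecaster reasoned that the empty p orbital on boron would open the event by attacking the pi system of the alkyne. As drawn, from left to right, this step is a haloboration of an alkyne, boron and the halogen adding to one side over four centres. Partner A is `[CH:2]#[C:9]Cl`, which bears C2 and C9, and partner B is `Cl[B:5](Cl)[Cl:1]`, which bears Cl1 and B5. As drawn, C9 bears a chlorine and C2 is the terminal carbon with its hydrogen. Boron ends on C9 and Cl1 ends on C2. C9-B5 forms, C2-Cl1 forms and B5-Cl1 breaks. The triple bond C9-C2 of the alkyne is drawn double in the product. The chlorine on C9 stays there, the hydrogen stays on C2, and the two other chlorines stay on boron.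

The forecaster reasoned that the chlorine on C9 would push lone-pair density toward C2. It expected boron to prefer that terminal carbon for this reason. Boron going to C9 would then run against the natural polarisation of the alkyne. The chlorine transfer would also have to build up negative character on the less favourable carbon. The forecaster thought that inductive withdrawal by the chlorine on C9 would deactivate the pi system toward the electrophile. From this it expected a barrier higher than that of a well-polarised alkyne.

For the geometry, the forecaster expected the boron-carbon bond to be largely formed at the transition state, since that bond should start the event. It expected that bond to be still stretched relative to the finished one. The chlorine transfer should trail, with the new carbon-chlorine bond only partly formed. The forecaster concluded that these two bonds and a fairly exothermic addition would make the transition state central.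

Now the calculation. Unless something else is named, an energy here is an electronic energy at ωB97M-V/def2-TZVP on geometries from B3LYP-D3(BJ)/def2-SVP in the gas phase, and a barrier is counted from the complex of the two partners. The path runs in one stage. The step as a whole comes out with a -18.4 kcal/mol reaction energy in electronic energy between the minima at the two ends of the path at ωB97M-V/def2-TZVP//B3LYP-D3(BJ)/def2-SVP in the gas phase.

How high is the climb? Keeping the structures of the saddle point and of the minima on both sides as B3LYP-D3(BJ)/def2-SVP gave them, the barrier in electronic energy above the complex of the two partners in the gas phase is 23.6 kcal/mol at B3LYP-D3(BJ)/def2-SVP, 27.3 kcal/mol at M06-2X/6-311+G(d,p), 25.4 kcal/mol at M06-2X/6-31G(d), 22.8 kcal/mol at PBE0-D3(BJ)/def2-TZVP and 26.2 kcal/mol at ωB97M-V/def2-TZVP. The blind forecast of 24.0 kcal/mol for the barrier in electronic energy above the complex of the two partners at ωB97M-V/def2-TZVP//B3LYP-D3(BJ)/def2-SVP in the gas phase lies 2.2 kcal/mol under the calculated value.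

Next come the lengths of the changing bonds. For the bond between carbon and boron, the optimised structures have C9-B5 at 1.56 Å at the product end of the path and C9-B5 at 1.75 Å at the transition state. The forecast of 1.80 Å for C9-B5 is 0.05 Å longer than the calculated value and counts as a hit. For the new bond to chlorine, the computed geometries have C2-Cl1 at 1.72 Å at the product end of the path and C2-Cl1 at 2.51 Å at the transition state. The forecast of 2.30 Å for C2-Cl1 is 0.21 Å shorter than the calculated value. The bond that breaks starts as B5-Cl1 at 1.75 Å at the reactant end of the path and stands as B5-Cl1 at 1.91 Å at the transition state.

How far has each bond come at the saddle point? The bond orders are of Wiberg's kind, in the IAO basis and the charges are IAO charges, at B3LYP-D3(BJ)/def2-SVP. The electrons there are shared out as C9-B5 with a bond order of 0.58 at the transition state, C2-Cl1 with a bond order of 0.20 and B5-Cl1 with a bond order of 0.84. The bond of the alkyne stands as C9-C2 with a bond order of 2.15.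

Charge moves between the two molecules as well: partner A has given up 0.27 e of charge at the transition state, and partner B has taken up 0.27 e of charge at the transition state. On the terminal carbon the calculation has -0.23 e on C2 at the reactant end of the path and 0.01 e on C2 at the transition state.

Measured as progress, C9-B5 has covered 57% of the way to its product bond order. For the two bonds to Cl1, C2-Cl1 has covered 19% of the way to its product bond order, and B5-Cl1 has covered 31% of the way to its product bond order. Along the path C2-Cl1 and B5-Cl1 change together. At the transition state, C9-B5 is further along than C2-Cl1. The three forming and breaking bonds have made 36% of their change in bond order on average at the transition state, with a synchronicity of 0.70 at the transition state.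

As for the look of the transition state, the blind forecast that the transition state would be central does not hold: the saddle point is early.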